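Start with what is drawn: `C(C)(C)=CCc1c(c(C(/[CH:1]=[CH:2]/c2cc3c(OC(C=C3)(C)C)c(O)c2)=O)ccc1O)O.C1[CH:8]=[CH:9][CH:3]=[CH:6]1>>C(C)(C)=CCc1c(c(ccc1O)C([C@H:1]1[C@H:2](c2cc3C=CC(C)(Oc3c(O)c2)C)[C@@H:6]2[CH:3]=[CH:9][C@H:8]1C2)=O)O`. On the left stand the substrate and the cyclopentadiene. This is a Diels-Alder reaction. Look at the substrate. A double bond joins C1 and C2, C1 carries the carbonyl group, and C2 carries an aryl ring. The cyclopentadiene is a five-membered ring. It has double bonds at C6-C3 and C9-C8, and a methylene carbon joins C6 to C8. Which bonds must change? C2-C6 and C1-C8 form. C1-C2, C6-C3 and C9-C8 each drop to a single bond, and C3-C9 becomes double. In the product the methylene carbon bridges C6 and C8.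

Suppose you had only these drawings. The forecaster was given the drawings, the changing bonds, the method and the questions, but no number. The forecaster reasoned that the ketone would pull electron density out of the alkene and make C2 the more electrophilic end. It reasoned that this should favour C2-C6 over C1-C8. The forecaster thought the electron-rich ring on C2 would oppose that bias. It expected only moderate asynchronicity, with C2-C6 the shorter and C1-C8 the longer of the two forming bonds at the transition state.

And the barrier? The forecaster thought a reactive diene like cyclopentadiene would favour a low one. It reasoned that the substrate would have to give up its extended conjugation, and that its donor substituents would reduce its reactivity. The forecaster concluded that these opposing factors would place the barrier in between.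

Now you can open the calculation. The origin of both energies and geometries is a neural network potential named OrbMol v2. The potential was fitted to ωB97M-V with def2-TZVPD. A small network taught on similar steps at the potential's target DFT level corrected geometries and energies alike. Barriers count from the complex of the two partners, in gas-phase electronic energy.

How high is the climb? The computation finds a barrier that comes to 21.1 kcal/mol. The blind forecast of 19.0 kcal/mol for the barrier lies 2.1 kcal/mol under the calculated value. Next comes a reaction energy of -26.0 kcal/mol, between the minima at either end. The barrier starts from a single conformer and arrangement of the partners, and a lower one may exist.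

Now turn to the saddle point. GFN2-xTB supplied charges and Wiberg bond orders. Take the carbons of the cyclopentadiene: the optimised structure has a C6-C3 bond order of 1.47 in the transition structure, a C3-C9 bond order of 1.39 and a C9-C8 bond order of 1.48. For the alkene of the substrate you read a C1-C2 bond order of 1.44. The two new links stand at a C2-C6 bond order of 0.31 and a C1-C8 bond order of 0.31.

What about distances? In the product you find C2-C6 of length 1.57 Å at the product end of the path and C1-C8 measuring 1.55 Å at the end of the path. Now the saddle point again: the computed structure has C2-C6 of length 2.21 Å at the saddle. The guess of 2.18 Å for C2-C6 is 0.03 Å shorter than the calculated value. The other forming bond shows C1-C8 at 2.21 Å at the saddle. The forecast of 2.30 Å for C1-C8 is 0.09 Å longer than the calculated value. The carbonyl group on the alkene lies away from the diene (exo), and the other approach is not told here.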